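The problem as it is set: take the step `O=C(C[CH:6]([OH:9])[CH3:2])[N:4]=[O:3]>>O=C(C[CH:6]=[O:9])[N:4]([OH:3])[CH3:2]`. How high is the barrier, and which of C6-C2 and C2-N4 is further along at the transition state? On the convention: the level is B3LYP-D3/TZVP in the gas phase and the energies are given in electronic energy, unless something else is named; a barrier is counted from the reactant as the data set optimised it on its own. The RGD1 data set gives the energies, at B3LYP-D3/TZVP; ours, on the set's geometries, are the bond orders and charges, at B3LYP-D3(BJ)/def2-SVP; the set assigned the saddle point to this reaction with a trained classifier, and it reports no path followed from it at a DFT level.

I read the structures. In the reactant, C6 carries the hydroxyl group O9-H9 and the methyl carbon C2. The nitroso group N4-O3 sits on the carbonyl carbon, and a methylene group joins that carbon to C6. In the product, C2 is bonded to N4 and the former H9 is bonded to O3. So C2-N4 forms and O3-H9 forms. C6-C2 breaks and O9-H9 breaks. C6-O9 rises to a double bond, the aldehyde. N4-O3 drops to a single bond. I count the reacting atoms: H9, O9, C6, C2, N4, O3. That makes a ring of six atoms at the transition state. Good. I move on.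

Now the height. The forecaster reasoned that a methyl group is a poor migrating unit. It thought the methyl carbon's bond to the carbinol carbon strong and not polarised. It expected a costly arrangement with the methyl group caught between two centres. It also expected the six-atom ring to be cramped by the chain that ties its two sides. A very high barrier should come of that, in the forecaster's view.

For this case the calculation gives a barrier in electronic energy at B3LYP-D3/TZVP in the gas phase (above the reactant as the data set optimised it on its own) that comes to 63.7 kcal/mol. On the barrier: the blind forecast of 55.0 kcal/mol for the barrier in electronic energy at B3LYP-D3/TZVP in the gas phase (above the reactant as the data set optimised it on its own) was 8.7 kcal/mol too low. I want the two sides compared as well, and the calculation gives a reaction energy in electronic energy at B3LYP-D3/TZVP in the gas phase (between the molecules of the two sides, each as the data set optimised it on its own) that comes to -27.6 kcal/mol. For the way back the calculation gives a 91.3 kcal/mol reverse barrier in electronic energy at B3LYP-D3/TZVP in the gas phase (above the product as the data set optimised it on its own).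

Next question: where is the proton? The forecaster thought the hydroxyl proton mobile and the nitroso oxygen basic. It expected a nearly symmetric transfer, with the proton somewhat nearer to the oxygen that gives it up. It reasoned so because it expected the carbon migration to be the difficult part.

The calculated saddle point has O9-H9 at 1.06 Å at the transition state and O3-H9 at 1.42 Å. On the breaking bond to hydrogen: the forecast of 1.18 Å for O9-H9 was 0.12 Å too long, which counts as a hit. On the forming one: the forecast of 1.25 Å for O3-H9 was 0.17 Å too short.

Now the methyl carbon. The geometry shows C6-C2 at 2.40 Å and C2-N4 at 2.24 Å. Lengths alone do not tell me shares of change. I need bond orders, and a definition: by bond order is meant the Wiberg bond order in the IAO basis, by charge the IAO charge, at B3LYP-D3(BJ)/def2-SVP on the data set's geometries. On the breaking carbon-carbon bond: C6-C2 has made 68% of its change in bond order at the transition state. On the forming carbon-nitrogen bond: C2-N4 has made 35% of its change in bond order. I check the two bonds to hydrogen the same way: O9-H9 has made 30% of its change in bond order, and O3-H9 has made 28% of its change in bond order. Over all four: the four forming and breaking bonds have made 41% of their change in bond order on average. On the position of the saddle point: the saddle point is central. What does the methyl carbon carry there? The calculation gives -0.47 e on C2 at the transition state and -0.01 e on N4. I commit.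

Answer: a barrier of 63.7 kcal/mol in electronic energy at B3LYP-D3/TZVP in the gas phase (above the reactant as the data set optimised it on its own); C6-C2 further along than C2-N4 at the transition state.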